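`Cl[C:8]([CH:7]=[CH2:6])=[CH2:3].O=C[C:2](Br)=[CH2:4]>>O=C[C@:2]1(Br)[CH2:3][C:8](Cl)=[CH:7][CH2:6][CH2:4]1`

`C[C:8]([CH:7]=[CH2:6])=[CH2:3].O=C[C:2](Br)=[CH2:4]>>C[C:8]1=[CH:7][CH2:6][CH2:4][C@:2](Br)(C=O)[CH2:3]1`

As drawn, from left to right, either reaction is a Diels-Alder reaction.

One group separates these two reactions: the chloro member has a chlorine on C8 of the diene, and the methyl member has a methyl group on that atom. The partner is the same molecule in both, an alkene with a bromine and a formyl group on C2 and a bare methylene end at C4. The diene is a four-carbon chain with its double bonds at C8-C3 and C6-C7, joined through the single bond C7-C8. In both reactions two new bonds form, C6-C4 and C3-C2, tying the ends of the diene to the two alkene carbons of the partner. C8-C3, C6-C7 and C4-C2 each drop to a single bond, and C7-C8 rises to a double bond. Nothing leaves either molecule: the two starting materials become one. The changed group sits next to a reacting end: C8 takes no new bond to the partner, while its neighbour C3 does. The products are cyclohexenes, six-membered carbon rings running C2, C3, C8, C7, C6, C4, with the chlorine or the methyl group on C8 at the ring double bond. C2 carries the bromine and the formyl group, and C3 is now a methylene linking C2 to C8.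

The two barriers have the same kind of zero: the separated molecules; every barrier below is computed at B3LYP-D3(BJ)/def2-SVP in the gas phase; no structure is optimised anew for the other kind of energy: geometries and harmonic frequencies are those of B3LYP-D3(BJ)/def2-SVP; at 1.0 kcal/mol or less a gap counts as too close to call; 298.15 K and 1 atm, ideal gas, are the conditions of the free energies; the free energy, unlike the electronic energy, counts that two separate molecules give up free motion to reach one saddle point.

For the chloro member the barrier in electronic energy is 10.0 kcal/mol, for the methyl member it is 9.1 kcal/mol; the gap, 0.9 kcal/mol, is too close to call.

In free energy one finds a barrier of 24.5 kcal/mol for the chloro member and of 23.1 kcal/mol for the methyl member; between the two lies a gap of 1.4 kcal/mol, the methyl member being the lower.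

The barriers move by +14.5 kcal/mol for the chloro member and by +14.0 kcal/mol for the methyl member between electronic energy and free energy; the methyl member's barrier less the chloro member's makes a gap of -0.9 kcal/mol before the change and of -1.4 kcal/mol after, a move of 0.5 kcal/mol.

With 3,505 pairs of 3,749 reactions of this class counted, the same change of the kind of energy moves a barrier by 15.0 kcal/mol in the median and a pair's gap by 0.3 kcal/mol, sizes without sign; eight of ten gaps move by 0.7 kcal/mol or less; the order that is called in electronic energy, in 2,051 pairs, stands in free energy in 1,832, is turned round in 1 and is too close to call in 218; this pair is one of those counted.

Turning to a further pair of the class, the gap in free energy is usually found within 0.7 kcal/mol of the gap in electronic energy; against a gap's 0.3 kcal/mol, a barrier's own median move is 15.0 kcal/mol: twice as much or more; these numbers are on the change of the kind of energy alone, not on how true the harmonic treatment is.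

Here the gap moves by 0.5 kcal/mol, which is within the allowance of 0.7 kcal/mol; the order of the two is too close to call in electronic energy and called in free energy, with the methyl member the lower.

How often such an estimate holds was counted on some computed cases of the class; for further cases it may hold less often.

The members are compared by their exo transition states, and the endo ones are left out. Outside that comparison, on the same geometries, the more reliable ωB97M-V/def2-TZVP gives electronic barriers of 17.6 kcal/mol for the chloro member and 17.0 kcal/mol for the methyl member.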